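`C[C:7]1=[CH:9][NH:4][CH:2](C)[NH:3]1`

The bonds that change in this step lie in a ring of five atoms at the saddle point: C2, N3, C7, C9 and N4. In the reactant `C[C:7]1=[CH:9][NH:4][CH:2](C)[NH:3]1` these same atoms are joined as a heterocycle, in which C2 carries a methyl group and sits between the two nitrogen atoms N3 and N4, while C7 bears the second methyl group and is drawn with a double bond to C9. The product `[H]/[N:4]=[CH:9]\[C:7](C)=[NH+:3]/[CH-:2]C` is an open chain. Reading one structure against the other, C2-N4 breaks, and this is the only bond of the drawing that is lost outright. Along the remaining chain the drawn bonds are redistributed: N4-C9 and N3-C7 rise to double bonds and C7-C9 drops to a single bond. The open form is drawn with a formal positive charge on N3 and a formal negative charge on C2, so the ring opening separates charge within one molecule.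

The saddle point and the minima on both sides of it were optimised at B3LYP-D3(BJ)/def2-SVP, and the other levels considered here were applied to those structures. Three questions remain open for this case. How high is the barrier to opening the ring? What does each of the other levels give for it? What does the open chain cost relative to the ring?

On conventions, what follows is electronic energy at B3LYP-D3(BJ)/def2-SVP in the gas phase wherever nothing else is named, with each barrier counted from the minimum at the reactant end of the path. For the climb to the saddle point, with the saddle point and the minima on both sides kept as optimised at B3LYP-D3(BJ)/def2-SVP, the barrier in electronic energy above the minimum at the reactant end of the path in the gas phase comes to 56.2 kcal/mol at B3LYP-D3(BJ)/def2-SVP, 62.0 kcal/mol at M06-2X/def2-TZVP and 62.3 kcal/mol at ωB97M-V/def2-TZVP.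

The reaction energies are taken in the same order of levels. At the geometry's own level the calculation gives a reaction energy of 26.6 kcal/mol in electronic energy between the minima at the two ends of the path at B3LYP-D3(BJ)/def2-SVP in the gas phase. The next level yields a reaction energy of 33.0 kcal/mol in electronic energy between the minima at the two ends of the path at M06-2X/def2-TZVP//B3LYP-D3(BJ)/def2-SVP in the gas phase. The third yields a reaction energy of 35.7 kcal/mol in electronic energy between the minima at the two ends of the path at ωB97M-V/def2-TZVP//B3LYP-D3(BJ)/def2-SVP in the gas phase.

There remain the shifts of the barrier, which apply to these levels and this one saddle point only. According to the calculation, set against B3LYP-D3(BJ)/def2-SVP, M06-2X/def2-TZVP//B3LYP-D3(BJ)/def2-SVP raises the barrier, counted from the minimum at the reactant end of the path, by 5.8 kcal/mol, both in electronic energy in the gas phase. For the last level, set against B3LYP-D3(BJ)/def2-SVP, ωB97M-V/def2-TZVP//B3LYP-D3(BJ)/def2-SVP raises the barrier, counted from the minimum at the reactant end of the path, by 6.0 kcal/mol, both in electronic energy in the gas phase.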